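Student: How high is the barrier when these two molecules close a ring, and what does the transition state look like?

Tutor: Let me begin with what a forecaster thought who saw only the drawn structures and no number. The forecaster reasoned that the cyano group should pull down the empty orbital of the nitrile oxide. It reasoned that the methylthio group should push up the filled orbital of the alkene, so that electrons would flow from the alkene to the dipole. On that ground alone the forecaster expected a fast ring closure. It then argued that the orientation asked about would pair the ends with the unlike orbital weights, so the barrier should be real and should lie somewhat above that of the other orientation. For the geometry, the forecaster thought that the carbon-carbon contact would usually be the closer of the two in additions of this type, but that the mismatched pairing should even the two distances out in part. Finally, the forecaster judged that trading pi bonds for two sigma bonds and a ring should release much energy, so that the transition state would still look like the reactants, with both new bonds long.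

Now to the structures themselves, and then to the calculation. The whole step is `N#C[C:7]#[N+:9][O-:8].CS[CH:6]=[CH2:3]>>CS[C@@H:6]1[C:7](C#N)=[N:9][O:8][CH2:3]1`. To fix the names, partner A is `N#C[C:7]#[N+:9][O-:8]`, which bears C7, O8 and N9, and partner B is `[CH2:3]=[CH:6]SC`, which bears C3 and C6. Two bonds form, C7-C6 and O8-C3, and the product `CS[C@H:6]1[CH2:3][O:8][N:9]=[C:7]1C#N` holds a ring of five atoms as drawn. The methylthio group stands on C6 and the cyano group on C7, so in the product these two substituted carbons are neighbours.

Start with the geometry of the saddle point, where the reacting atoms form a ring of five atoms. For the carbon-carbon contact the optimised structure has a C7-C6 distance of 2.23 Å at the transition state. On this length, the forecast of 2.20 Å for C7-C6 was 0.03 Å too short, which counts as a hit. The carbon-oxygen contact comes next, and here the same structure shows an O8-C3 distance of 2.28 Å. The forecast of 2.30 Å for O8-C3 was 0.02 Å too long, which counts as a hit. For scale, the ring at the far side has a C7-C6 distance of 1.51 Å at the product end of the path and an O8-C3 distance of 1.45 Å.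

You also asked how the saddle point looks electronically, and for that we need a convention: the bond orders are of Wiberg's kind, in the IAO basis and the charges are IAO charges, at B3LYP-D3(BJ)/def2-SVP. By this count, C7-C6 has made 29% of its change in bond order at the transition state, and O8-C3 has made 26% of its change in bond order. Some charge passes between the molecules on the way, for partner A has taken up 0.13 e of charge at the transition state. The frontier orbitals belong in the same place: the gap from the HOMO of partner B to the LUMO of partner A at B3LYP-D3(BJ)/def2-SVP, 3.5 eV, is smaller than the gap from the HOMO of partner A to the LUMO of partner B at B3LYP-D3(BJ)/def2-SVP, 8.5 eV. As to where on the path the saddle point lies, the blind forecast that the transition state would be early holds: this is an early transition state.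

That leaves the energies, and again a convention comes before any of them: the level is ωB97M-V/def2-TZVP//B3LYP-D3(BJ)/def2-SVP in the gas phase and the energies are given in electronic energy, unless something else is named; a barrier is counted from the complex of the two partners. One useful way to take a climb apart is to ask what it costs to bend each molecule into the shape it has at the saddle point. Counted from the molecules apart, the 22.6 kcal/mol of electronic energy to distort partner A, the 4.7 kcal/mol of electronic energy to distort partner B and the electronic interaction energy of -16.8 kcal/mol between them add up to the barrier of 10.5 kcal/mol in electronic energy above the separated molecules at B3LYP-D3(BJ)/def2-SVP in the gas phase. The product side of the path is marked by a reaction energy of -45.4 kcal/mol in electronic energy between the minima at the two ends of the path at ωB97M-V/def2-TZVP//B3LYP-D3(BJ)/def2-SVP in the gas phase. For the climb itself, the answer to your opening question is a barrier of 19.7 kcal/mol in electronic energy above the complex of the two partners at ωB97M-V/def2-TZVP//B3LYP-D3(BJ)/def2-SVP in the gas phase. Set against that figure, the blind forecast of 11.0 kcal/mol for the barrier in electronic energy above the complex of the two partners at ωB97M-V/def2-TZVP//B3LYP-D3(BJ)/def2-SVP in the gas phase was 8.7 kcal/mol too low.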